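Looking at `C[CH:1]([C:5](=O)O)/[CH:6]=[CH:7]\[CH3:3]`, the forecaster thought at once of a retro-ene fragmentation, a mistaken name for this step, which is a conjugate elimination of formic acid. The drawn structures say what has to happen. The acid carbon C5 sits on C1, next to the C6 and C7 alkene, and the methyl carbon C3 at the other end of that alkene carries H3. The products are the diene `[CH2:3]=[CH:7]/[CH:6]=[CH:1]/C` and formic acid, `O=[CH:5]O`. C5-C1 breaks, C3-H3 breaks, and C5-H3 forms. C6-C1 rises to a double bond, C7-C6 drops to a single bond, and C7-C3 rises to a double bond. At the transition state the reacting atoms form a ring of six atoms.

On the height of the barrier the forecaster argued both ways. It reasoned that the conjugation growing in the diene should take something off the cost. It also reasoned that an allylic hydrogen should come away more easily than an ordinary alkyl one. Against that, the forecaster judged that breaking a carbon-carbon single bond outright in one step should be expensive. The forecaster thought that a carbonyl carbon would be a poor place to deliver a hydrogen, since its pi system would have to bend to receive it. The forecaster assumed that the acid group would offer the ring no particular help, and that the methyl group on C1 would be a spectator. From these points the forecaster concluded that the barrier should be high for a pericyclic process.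

On the look of the transition state, the forecaster assumed that the reaction would be roughly thermoneutral, so that bond making and bond breaking should be balanced. It therefore expected a central transition state. The forecaster pictured H3 roughly midway between its two carbons. It expected H3 to sit somewhat closer to C3 than to C5, because it thought that the cleavage of the bond from C1 to C5 would trail.

Now to the optimised structures, geometry before energy. H3 starts out on the methyl group, with C3-H3 at 1.10 Å at the reactant end of the path. At the saddle point the calculation has C3-H3 at 1.43 Å at the transition state. The forecast of 1.38 Å for C3-H3 came out 0.05 Å too short, which counts as a hit. The partner bond to the acid carbon comes next, and the computed geometry shows C5-H3 at 1.32 Å. On this distance, the forecast of 1.50 Å for C5-H3 came out 0.18 Å too long. In formic acid the bond ends as C5-H3 at 1.11 Å at the product end of the path. Setting the two bonds to H3 side by side, C5-H3 at the transition state, 1.32 Å, is shorter than C3-H3, 1.43 Å. The guess that H3 would sit closer to C3 than to C5 did not hold. The carbon-carbon bond that has to go starts as C5-C1 at 1.52 Å at the reactant end of the path and stands as C5-C1 at 2.09 Å at the transition state.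

How far has each bond come? A word on definitions: the charges are IAO charges and the bond orders are of Wiberg's kind, in the IAO basis, at B3LYP-D3(BJ)/def2-SVP. By this count, C5-H3 has covered 56% of the way to its product bond order at the transition state, and C3-H3 has covered 57% of the way to its product bond order. For the carbon-carbon bond, C5-C1 has covered 60% of the way to its product bond order. Across the set, on average the three forming and breaking bonds stand at 58% of their change in bond order. The carbon chain of the future diene has C6-C1 with a bond order of 1.38, C7-C6 with a bond order of 1.49 and C7-C3 with a bond order of 1.38. The computed path adds a synchronicity of 0.98 at the transition state, and along the path the bonds change in one stage. As to where the saddle point lies, the blind forecast that the transition state would be central holds: this is a central transition state.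

The charges on the two ends of the hydrogen transfer can be read in pairs. The acid carbon carries 0.53 e on C5 at the reactant end of the path and 0.40 e on C5 at the transition state. The hydrogen itself has 0.14 e on H3 at the reactant end of the path and 0.12 e on H3 at the transition state.

That leaves the energies, and a convention is needed: what follows is electronic energy at ωB97M-V/def2-TZVP on geometries from B3LYP-D3(BJ)/def2-SVP in the gas phase wherever nothing else is named, with each barrier counted from the minimum at the reactant end of the path. For the balance between the two ends, the calculation finds a 25.6 kcal/mol reaction energy in electronic energy between the minima at the two ends of the path at ωB97M-V/def2-TZVP//B3LYP-D3(BJ)/def2-SVP in the gas phase. At this level the reaction is more uphill than the roughly thermoneutral one that the forecaster assumed. For the climb to the six-atom ring it gives a barrier in electronic energy above the minimum at the reactant end of the path at ωB97M-V/def2-TZVP//B3LYP-D3(BJ)/def2-SVP in the gas phase that comes to 67.6 kcal/mol. The blind forecast of 50.0 kcal/mol for the barrier in electronic energy above the minimum at the reactant end of the path at ωB97M-V/def2-TZVP//B3LYP-D3(BJ)/def2-SVP in the gas phase came out 17.6 kcal/mol too low.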